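`CO/[CH:9]=[CH:8]/[CH:4]=[CH:2]/C.FC(F)[CH:3]=[O:7]`

Both reactions start from the same partner, `O=CC(F)F`, and in both a chain of four carbons with a methyl group on C2 takes it up. I write the methoxy reaction down as drawn: `CO/[CH:9]=[CH:8]/[CH:4]=[CH:2]/C.FC(F)[CH:3]=[O:7]>>CO[C@H:9]1[CH:8]=[CH:4][C@@H:2](C)[C@H:3](C(F)F)[O:7]1`. Now the formyl reaction: `C/[CH:2]=[CH:4]/[CH:8]=[CH:9]/C=O.FC(F)[CH:3]=[O:7]>>C[C@H:2]1[CH:4]=[CH:8][C@@H:9](C=O)[O:7][C@@H:3]1C(F)F`. I read the same two new bonds in each. C2-C3 forms and C9-O7 forms, so a ring of six atoms closes, with O7 in it. C4-C8 rises to a double bond. C2-C4 drops to a single bond, C8-C9 drops to a single bond, and C3-O7 drops to a single bond.

One thing differs: the group on C9, methoxy in one reaction and formyl in the other. C9 gains a bond, so the change sits directly on a reacting atom. That settles my questions. How high is each barrier? Does C9-O7 come along differently from one member to the other? What happens at C2-C3, at the other end of the chain? Where does each step end?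

Barriers next, and I fix the convention now: unless the sentence names something else, read every energy as electronic energy at ωB97M-V/def2-TZVP on geometries from B3LYP-D3(BJ)/def2-SVP in the gas phase and every barrier as measured from the separated molecules. In the calculation, from the methoxy member to the formyl member the barrier in electronic energy above the separated molecules at ωB97M-V/def2-TZVP//B3LYP-D3(BJ)/def2-SVP in the gas phase goes up by 11.0 kcal/mol, from 15.2 kcal/mol to 26.2 kcal/mol.

Now I go to the two transition states, one bond at a time. I need one definition for that: the bond orders are of Wiberg's kind, in the IAO basis, at B3LYP-D3(BJ)/def2-SVP. C9 carries the changed group. The bond to ask about now is C9-O7. How far has it come in each member? Here the share of its change in bond order that C9-O7 has made at the transition state of the methoxy member, 26%, is smaller than that at the transition state of the formyl member, 36%. I move to the other end of the chain, to C2-C3. There the share of its change in bond order that C2-C3 has made at the transition state of the methoxy member, 47%, and that at the transition state of the formyl member, 48%, are about the same.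

I stay inside the methoxy member for a moment. Which of its two new bonds has come further? I find that at the transition state of the methoxy member, C9-O7 is less advanced than C2-C3. Next I take the two bonds as a pair: the two forming bonds have made 37% of their change in bond order on average at the transition state of the methoxy member, and the two forming bonds have made 42% of their change in bond order on average at the transition state of the formyl member.

How evenly do the bonds change? I compare the two members directly: the synchronicity at the transition state of the methoxy member, 0.72, is smaller than that at the transition state of the formyl member, 0.85. And where does each saddle point stand on its path? I note that the transition state of the methoxy member is early, and that the transition state of the formyl member is central.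

That leaves the end of each step, the closed ring as drawn. For these rings, the reaction energy in electronic energy between the separate, relaxed molecules of the two sides at ωB97M-V/def2-TZVP//B3LYP-D3(BJ)/def2-SVP in the gas phase for the formyl member, -25.8 kcal/mol, is higher than that for the methoxy member, -36.4 kcal/mol.

Then I set a second pair of barriers beside the pair I began with: in the calculation, the barrier in electronic energy above the separated molecules at B3LYP-D3(BJ)/def2-SVP in the gas phase for the methoxy member, 8.1 kcal/mol, is lower than that for the formyl member, 18.6 kcal/mol.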